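`CC(C)[N+:7]([B-:8](F)(F)[CH2:5][CH:6]=[CH2:4])=[CH2:9]>>CC(C)[N:7]([B:8](F)F)[CH2:9][CH2:4][CH:6]=[CH2:5]`

`C[N+:7]([B-:8](F)(F)[CH2:5][CH:6]=[CH2:4])=[CH2:9]>>C[N:7]([B:8](F)F)[CH2:9][CH2:4][CH:6]=[CH2:5]`

The two reactions drawn here belong to one class: read from left to right, each is a transfer of the allyl group from boron to the imine carbon within the adduct of an allylborane with an imine, over a ring of six, giving an aminoborane.

Both reactions share the same reacting atoms. In each reactant, B8 carries two fluorine atoms and an allyl group, attached through C5, with a double bond between C6 and C4. B8 is also bonded to N7, which is double-bonded to the methylene carbon C9. N7 bears a positive formal charge and B8 a negative one. In both reactions, the new bond C4-C9 forms and C5-B8 breaks. The allyl group is thus attached through its opposite end: C6-C5 rises to a double bond and C4-C6 drops to a single bond. N7-C9 also drops to a single bond. The one group that differs stands on N7: an isopropyl group in the isopropyl member and a methyl group in the methyl member. N7 belongs to the ring of six and keeps its three neighbours as drawn. It lies next to C9, which gains a bond, and next to B8, which loses one. The varied group itself stands outside the ring. Each product is a neutral aminoborane with no formal charges: N7 carries the varied group, the difluoroboron unit and C9, and C9 bears a chain that ends in the double bond between C6 and C5.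

The geometries come from B3LYP-D3(BJ)/def2-SVP for both levels; two barriers that lie 1.0 kcal/mol or less apart count as too close to call; a barrier means, for both members, the height above the reactant at its lowest located minimum; the barriers are given in electronic energy, in the gas phase. The members are compared by their boat transition states, and the chair ones are left out.

For the isopropyl member the barrier at B3LYP/def2-SVP is 14.7 kcal/mol, for the methyl member it is 13.9 kcal/mol: 0.8 kcal/mol apart, and so too close to call.

The barriers at B3LYP-D3(BJ)/def2-SVP are 12.5 kcal/mol for the isopropyl member and 11.4 kcal/mol for the methyl member: the two lie 1.1 kcal/mol apart, and the methyl member has the lower barrier.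

Going from B3LYP/def2-SVP to B3LYP-D3(BJ)/def2-SVP, the barrier of the isopropyl member moves by -2.2 kcal/mol, that of the methyl member by -2.5 kcal/mol: the gap (the methyl member's barrier less the isopropyl member's) goes from -0.8 kcal/mol to -1.1 kcal/mol and so moves by 0.3 kcal/mol.

Across 101 counted pairs of 97 reactions in this class, the sizes of the moves have these medians: 1.5 kcal/mol for a barrier, 0.3 kcal/mol for a gap; for eight of ten gaps the move is 1.1 kcal/mol or less; the order that is called at B3LYP/def2-SVP, in 73 pairs, stands at B3LYP-D3(BJ)/def2-SVP in 64, is turned round in none and is too close to call in 9; this pair is among those counted.

For a further pair of this class, what the gap is at B3LYP/def2-SVP serves as the estimate at B3LYP-D3(BJ)/def2-SVP, and eight of ten stay within 1.1 kcal/mol of that; against a gap's 0.3 kcal/mol, a barrier's own median move is 1.5 kcal/mol: twice as much or more; these numbers are on the change of level alone, not on how true either level is.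

This pair's own move of the gap, 0.3 kcal/mol, lies within the 1.1 kcal/mol that covers eight cases of ten; too close to call at B3LYP/def2-SVP, the pair's order is called at B3LYP-D3(BJ)/def2-SVP: the methyl member has the lower barrier.

How often such an estimate holds was counted on some computed cases of the class; for further cases it may hold less often.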